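The bonds to be made and broken carry their atom labels in the reaction `N/[N:3]=[C:9](\O)C[NH:4][CH3:6]>>N[N:3]([C@@:9]1(O)C[NH:4]1)[CH3:6]`. The class of this step gathers steps that start from one molecule, drawn from a public data set and recomputed at one level, in each of which, as here, two carbon-nitrogen bonds form, a carbon-nitrogen bond breaks and a carbon-nitrogen double bond becomes a single bond. Of a structure only the changing bonds, and which of them have an atom in common, decide on membership; 10 non-hydrogen atoms is the largest member's size.

The reactant is an open-chain molecule with no ring and no formal charge. At one end stands N3, which carries an amino group and is double-bonded to C9. C9 carries a hydroxyl group and a methylene carbon, and that methylene carbon is joined to N4. N4 is an amine nitrogen with one hydrogen and the methyl carbon C6. The path through the chain from N3 to N4 runs by way of C9 and the methylene carbon. Four bonds change. N4-C9 forms, which joins the nitrogen at the far end of the chain to C9. C6-N4 breaks, and C6-N3 forms, so the methyl carbon exchanges one nitrogen partner for the other. C9-N3 drops to a single bond. At the saddle point the reacting atoms N3, C9, N4 and C6 form a ring of four atoms. The product holds a new three-membered ring of C9, N4 and the methylene carbon. C9 now bears the hydroxyl group and N3 and is a stereocentre as drawn, N3 bears the amino group and C6, and N4 bears one hydrogen.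

Both barriers count from the minimum at the reactant end of the path, at B3LYP-D3(BJ)/def2-SVP in the gas phase, with geometries and harmonic frequencies of that level; in this class one molecule passes through the saddle point. Zero-point energy is what a molecule's vibrations keep at absolute zero; a barrier takes in its change from starting point to saddle point. -3.4 kcal/mol: that is the correction of this step, whose barrier is 92.1 kcal/mol in electronic energy and 88.7 kcal/mol with zero-point energy. In the 97 steps counted for this class the median correction is -1.9 kcal/mol, four in five from -3.4 kcal/mol to -1.0 kcal/mol; this step's correction lies at the lower end of that range. To estimate a further step of this class, take 1.9 kcal/mol off its electronic barrier and expect to be within 1.5 kcal/mol, as for at least four in five counted steps. For this step the median correction gives 90.2 kcal/mol, the computed barrier 88.7 kcal/mol: a gap of 1.5 kcal/mol, inside the margin.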